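`C[N:7](C)[CH3:3].C=[C:12]=[CH:1]N>>C=[C:12]([CH:1](N)[N:7](C)C)[CH3:3]` is the first reaction. Here C3-C12 forms, N7-C1 forms and C3-N7 breaks. A fourth change sits between C1 and C12, where the drawing starts with a double bond: C1-C12 drops to a single bond.

`C[CH3:11].CC(=O)[N:10]=[C:9]=N>>[H]/N=[C:9](/[NH:10]C(C)=O)[CH2:11]C` is the second reaction. Here C11-C9 forms, N10-H11 forms and C11-H11 breaks. A fourth change sits between N10 and C9, again at a drawn double bond: N10-C9 drops to a single bond.

Now the molecules of the first reaction. The amine is a single nitrogen, N7, with three methyl groups on it, and C3 is the carbon of one of them. Every hydrogen of this amine sits on a methyl group. The other molecule is a chain of three carbons joined by two adjacent double bonds: a terminal methylene, then C12 at the centre, then C1. C1 bears an amino group and one hydrogen. Neither molecule carries a formal charge, and neither holds a ring.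

The product of the first reaction has a new arrangement around both C12 and C1. The methyl group of C3 has left N7 and now stands on C12. C12 also keeps its double bond to the methylene. C1 keeps its amino group and its hydrogen and now carries N7 as well, with the two remaining methyl groups still on that nitrogen. What is new at the end is a carbon bearing two nitrogens, next to a carbon bearing a methyl group. At the transition state the reacting atoms form a ring of four atoms: C3, N7, C1 and C12.

Next, the molecules of the second reaction. Ethane is two carbons and their hydrogens; C11 is one of the carbons, and H11 is one of the hydrogens on it. The other molecule is a chain of three heavy atoms joined by two adjacent double bonds: a terminal nitrogen bearing one hydrogen, then C9 at the centre, then N10. N10 carries an acetyl group, a carbonyl with a methyl group on it.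

The product of the second reaction has its new arrangement around C9 and N10. C9 now bears an ethyl group through C11 and keeps its double bond to the terminal nitrogen. N10 now bears the former H11, keeps its acetyl group and stays attached to C9, which makes it an amide nitrogen. At the transition state the reacting atoms form a ring of four atoms here too: C11, H11, N10 and C9.

The two drawings share an outline. In each, a single bond opens, and its two ends settle on the two atoms of one double bond in a chain of adjacent double bonds. The centre atom of the chain takes a carbon each time. In the amine's case, C12 takes C3. In the case of ethane, C9 takes C11.

The drawings part in several places. In the amine's case the other end is the nitrogen N7, and it lands on the carbon C1. In the case of ethane the other end is the hydrogen H11, and it lands on the nitrogen N10. The chain of the first reaction is all carbon, while the chain of the second has a nitrogen on each side of its centre. Only the second reaction has a carbonyl oxygen, and that oxygen stays outside the bonds that change.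

Side by side, in the second reaction a hydrogen is among the atoms whose bonds form or break, in the first reaction none is; both start from two molecules and end as one; the two are paired because their electronic barriers lie within 5.0 kcal/mol, their heavy atoms within three, they share no molecule and are not of one class.

The level is ωB97M-V/def2-TZVP on geometries from B3LYP-D3(BJ)/def2-SVP in the gas phase throughout; each barrier is counted from the separated molecules. A frequency calculation at B3LYP-D3(BJ)/def2-SVP gives the zero-point and thermal terms; the temperature is 298.15 K.

The first reaction's barrier in kcal/mol: electronic energy 67.0; with zero-point energy 67.7; enthalpy 67.1; free energy (harmonic, 1 atm) 79.4; free energy (low modes after Grimme, 1 M) 77.7.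

The second reaction's barrier in kcal/mol: electronic energy 71.2; with zero-point energy 69.2; enthalpy 68.5; free energy (harmonic, 1 atm) 79.9; free energy (low modes after Grimme, 1 M) 78.2.

At 298.15 K a move of the standard state from 1 atm to 1 M takes 1.9 kcal/mol (RT ln 24.46) off both free-energy barriers: two molecules become one saddle point in each reaction. The low modes' treatment after Grimme moves the first reaction's barrier by +0.2 and the second's by +0.2 kcal/mol in the last step, apart from the standard state.

The second reaction's barrier is the higher by 4.2 kcal/mol in electronic energy; in free energy (low modes after Grimme, 1 M) no more than 1.0 kcal/mol lies between the two. Step by step, the first reaction's barrier less the second's changes by +2.7 with zero-point energy, by +0.1 on the way to enthalpy, by +0.9 on the way to free energy and by 0.0 kcal/mol in the last step: together +3.7 kcal/mol, from -4.2 kcal/mol in electronic energy to -0.5 kcal/mol in free energy (low modes after Grimme, 1 M); a plus raises the first reaction's barrier against the second's. No other step moves the gap as far as zero-point energy does; among pairs of this kind (a hydrogen at the changing bonds in one reaction alone; both from two molecules to one) chosen as this one is, computed alike, in which one step leads at all, it is that step in 57 of every 100. Zero-point energy shifts the second reaction's barrier by -2.0 and the first reaction's by +0.7 kcal/mol; the lower of the two steps is the second reaction's.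

In the second reaction C11-H11 sits on the ethane, at one of its two carbons. The drawings show fourteen bonds to hydrogen at the start of the first reaction and ten at the start of the second. Above 2,500 cm-1 the first reaction has fourteen modes in the two separate molecules and fourteen at the saddle point, the second ten and nine; in both the first count equals the number of bonds to hydrogen atoms; in the second reaction one bond to hydrogen breaks, C11-H11, and one such mode is missing at the saddle point; in the first reaction none breaks and none is missing. Of the two zero-point steps the modes above 2,500 cm-1 give +0.7 in the first reaction and -4.6 kcal/mol in the second, the lower in the second reaction; all other modes together give 0.0 in the first and +2.6 kcal/mol in the second.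

The zero-point step is the lower where a hydrogen is among the atoms whose bonds form or break, as in 67 of 100 pairs of this kind; here every pair of the kind is counted, whichever step leads, and only the two zero-point steps are compared. In the second reaction one stretch of a bond to hydrogen, a mode above 2,500 cm-1, is there in the two separate molecules and not at the saddle point: that of the bond that breaks; its zero-point energy comes off the barrier; the modes above 2,500 cm-1 put 5.3 kcal/mol between the two zero-point steps, and all other modes together close 2.6 kcal/mol of that gap again.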